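In `FC(F)(F)[C:9]#[N+:5][S-:6].CC(C)(C)[C:1]#[CH:3]>>CC(C)(C)[c:1]1[c:9](C(F)(F)F)[n:5][s:6][cH:3]1`, a trifluoromethyl group stands on C9 and a tert-butyl group on C1, while C3 bears a hydrogen, and S6, with its formal negative charge, is attached to the formally positive N5. The two carbons that carry these groups become neighbours: C9-C1 is a new bond. S6-C3 is the other new bond, and it closes a five-membered ring of three carbons, one nitrogen and one sulfur, with the trifluoromethyl and tert-butyl groups on adjacent ring carbons.

As drawn, from left to right, this step is a 1,3-dipolar cycloaddition of a nitrile sulfide to an alkyne.

The saddle point of this step and the minima on both sides were optimised at B3LYP-D3(BJ)/def2-SVP, and each other level named below is a single point on those geometries. Two questions are open. How high is the barrier to reach this saddle point, and how far does that number differ from level to level? What does each level give for the energy of the whole step?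

Unless something else is named, an energy here is an electronic energy at B3LYP-D3(BJ)/def2-SVP in the gas phase, and a barrier is counted from the separated molecules. On its own geometries the step has a 6.4 kcal/mol barrier in electronic energy above the separated molecules at B3LYP-D3(BJ)/def2-SVP in the gas phase. Over the whole step the calculation yields a reaction energy in electronic energy between the separate, relaxed molecules of the two sides at B3LYP-D3(BJ)/def2-SVP in the gas phase that comes to -87.7 kcal/mol.

The single points begin with one functional on two basis sets. With the first of the two the step has a 9.9 kcal/mol barrier in electronic energy above the separated molecules at M06-2X/6-31G(d)//B3LYP-D3(BJ)/def2-SVP in the gas phase. The same structures carry a reaction energy in electronic energy between the separate, relaxed molecules of the two sides at M06-2X/6-31G(d)//B3LYP-D3(BJ)/def2-SVP in the gas phase that comes to -93.1 kcal/mol. Going from B3LYP-D3(BJ)/def2-SVP to M06-2X/6-31G(d)//B3LYP-D3(BJ)/def2-SVP, in electronic energy in the gas phase, raises the barrier, counted from the separated molecules, by 3.5 kcal/mol.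

What of the second basis set? Here the saddle point stands at a 12.7 kcal/mol barrier in electronic energy above the separated molecules at M06-2X/def2-TZVP//B3LYP-D3(BJ)/def2-SVP in the gas phase. For the two sides of the step, the single points return a reaction energy in electronic energy between the separate, relaxed molecules of the two sides at M06-2X/def2-TZVP//B3LYP-D3(BJ)/def2-SVP in the gas phase that comes to -88.7 kcal/mol. Going from B3LYP-D3(BJ)/def2-SVP to M06-2X/def2-TZVP//B3LYP-D3(BJ)/def2-SVP, in electronic energy in the gas phase, raises the barrier, counted from the separated molecules, by 6.3 kcal/mol.

Three levels remain, each with a functional of its own. The first of the three assigns the step a 9.0 kcal/mol barrier in electronic energy above the separated molecules at PBE0-D3(BJ)/def2-TZVP//B3LYP-D3(BJ)/def2-SVP in the gas phase. Its counterpart for the whole step is a reaction energy in electronic energy between the separate, relaxed molecules of the two sides at PBE0-D3(BJ)/def2-TZVP//B3LYP-D3(BJ)/def2-SVP in the gas phase that comes to -95.9 kcal/mol. Going from B3LYP-D3(BJ)/def2-SVP to PBE0-D3(BJ)/def2-TZVP//B3LYP-D3(BJ)/def2-SVP, in electronic energy in the gas phase, raises the barrier, counted from the separated molecules, by 2.6 kcal/mol.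

The next single point brings a 10.9 kcal/mol barrier in electronic energy above the separated molecules at ωB97M-V/def2-TZVP//B3LYP-D3(BJ)/def2-SVP in the gas phase. The whole step there comes out with a reaction energy in electronic energy between the separate, relaxed molecules of the two sides at ωB97M-V/def2-TZVP//B3LYP-D3(BJ)/def2-SVP in the gas phase that comes to -94.2 kcal/mol. Going from B3LYP-D3(BJ)/def2-SVP to ωB97M-V/def2-TZVP//B3LYP-D3(BJ)/def2-SVP, in electronic energy in the gas phase, raises the barrier, counted from the separated molecules, by 4.5 kcal/mol.

The remaining level closes the series with an 11.8 kcal/mol barrier in electronic energy above the separated molecules at ωB97X-D/6-311+G(d,p)//B3LYP-D3(BJ)/def2-SVP in the gas phase. Beside it stands a reaction energy in electronic energy between the separate, relaxed molecules of the two sides at ωB97X-D/6-311+G(d,p)//B3LYP-D3(BJ)/def2-SVP in the gas phase that comes to -90.7 kcal/mol. Going from B3LYP-D3(BJ)/def2-SVP to ωB97X-D/6-311+G(d,p)//B3LYP-D3(BJ)/def2-SVP, in electronic energy in the gas phase, raises the barrier, counted from the separated molecules, by 5.4 kcal/mol.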